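`c1ccc([C:1]2=[C:9](C3OCCO3)[C:4](=[O:6])[C:3](=[O:5])[O:2]2)cc1>>[O+:5]#[C-:3].c1ccc([C:1](=[O:2])[C:9](C2OCCO2)=[C:4]=[O:6])cc1`

`Cl[C:9]1=[C:1](c2ccccc2)[O:2][C:3](=[O:5])[C:4]1=[O:6]>>[O+:5]#[C-:3].Cl[C:9]([C:1](c1ccccc1)=[O:2])=[C:4]=[O:6]`

As drawn, from left to right, either reaction is a loss of carbon monoxide from a furan-2,3-dione to an alpha-oxoketene.

The 1,3-dioxolan-2-yl member and the chloro member share one five-membered ring, made up of C1, C9, C4, C3 and O2. In both, O2 links C1 to C3, C3 carries the oxygen O5 outside the ring, and C4 carries the oxygen O6 outside the ring. C4 is joined to C3 and to C9. A double bond joins C1 and C9, and a phenyl group stands on C1. Two bonds break in each reaction, O2-C3 and C3-C4, and both belong to C3. No bond forms between atoms that were unconnected. C3 departs with O5 as carbon monoxide, in which C3-O5 is a triple bond. In the opened chain, O2-C1 rises to a double bond, C9-C1 drops to a single bond and C4-C9 rises to a double bond. The second product is an alpha-oxoketene: C1 is a ketone carbon bearing the phenyl group, and C9, C4 and O6 make up the ketene unit. The one group that changes stands on C9. In the 1,3-dioxolan-2-yl member it is a saturated five-membered ring with two oxygen atoms, bonded to C9 through the carbon between those oxygens. In the chloro member it is a single chlorine atom. C9 breaks no bond of its own; it stands next to C4, which loses its bond to C3, and it keeps the group in the ketene product.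

Which barrier is the lower is said only for gaps over 1.0 kcal/mol; the energies in both media rest on the geometries optimised in the gas phase; either member's barrier starts from the reactant at its lowest located minimum; electronic energy and the level B3LYP-D3(BJ)/def2-SVP hold for every barrier here.

For the 1,3-dioxolan-2-yl member the barrier in the gas phase is 32.4 kcal/mol, for the chloro member it is 35.5 kcal/mol; the gap is 3.1 kcal/mol, and the lower barrier is the 1,3-dioxolan-2-yl member's.

In a conductor-like polarizable continuum model of toluene one finds a barrier of 33.9 kcal/mol for the 1,3-dioxolan-2-yl member and of 37.0 kcal/mol for the chloro member: the 1,3-dioxolan-2-yl member has the lower one, by 3.1 kcal/mol.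

The change from the gas phase to the conductor-like model of toluene moves the 1,3-dioxolan-2-yl member's barrier by +1.5 kcal/mol and the chloro member's by +1.5 kcal/mol: taken as the chloro member's barrier less the 1,3-dioxolan-2-yl member's, the gap is +3.1 kcal/mol before the change and after, no move to the tenth.

Taking the counted pairs of the class together, 345 pairs of 238 reactions, the median size of a barrier's move is 1.6 kcal/mol, that of a gap's move 0.2 kcal/mol; 0.5 kcal/mol or less holds for eight of ten gaps; where the gap is called in the gas phase, in 196 pairs, the order holds in the conductor-like model of toluene in 185, turns in none and is too close to call in 11; this pair is among those counted.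

Should a further pair of this class come up, the estimate of the gap in the conductor-like model of toluene is the gap in the gas phase, to within 0.5 kcal/mol in eight cases of ten; a single barrier is another matter: its median move, 1.6 kcal/mol, is at least twice the gap's, 0.2 kcal/mol; none of these numbers says how accurate the continuum model is.

This pair's gap moves by 0.0 kcal/mol, within the 0.5 kcal/mol that eight of ten keep; the order of the two holds, with the 1,3-dioxolan-2-yl member the lower in the gas phase as in the conductor-like model of toluene.

How often such an estimate holds was counted on some computed cases of the class; for further cases it may hold less often.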